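`C[Si:5](C)(C)[C@@H:3]1[CH:7]=[CH:6][CH:9]=[C:2]1F>>C[Si:5](C)(C)[C:2]1(F)[CH:3]=[CH:7][CH:6]=[CH:9]1`

`CC(=O)[C:2]1=[CH:9][CH:6]=[CH:7][C@H:3]1[Si:5](C)(C)C>>CC(=O)[C:2]1([Si:5](C)(C)C)[CH:9]=[CH:6][CH:7]=[CH:3]1`

As drawn, from left to right, either reaction is a [1,5]-sigmatropic shift of a silyl group around a cyclopentadiene ring.

The single change between the two structures is the group on C2: a fluorine atom in the fluoro member, an acetyl group, attached through its carbonyl carbon, in the acetyl member. Each reactant is built on a five-membered carbon ring with two double bonds and carries a trimethylsilyl group. That silyl group stands on C3, the one saturated ring carbon, which also bears a hydrogen atom. C2 is the ring neighbour of C3 and is double-bonded to C9, while the second double bond joins C6 and C7. In both reactions, Si5-C2 forms and Si5-C3 breaks. Around the ring, C3-C7 and C9-C6 rise to double bonds, and C2-C9 and C6-C7 drop to single bonds. The varied group thus stands directly on the atom at which the new bond to silicon forms, and on the ring neighbour of the atom at which the old one breaks. Each product is a cyclopentadiene in which C2 is the saturated ring carbon, bearing the trimethylsilyl group and the varied group on the same atom, while C3 keeps its hydrogen atom.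

At 1.0 kcal/mol or less a gap counts as too close to call; both members' barriers are counted from the reactant at its lowest located minimum; every barrier below is computed at B3LYP-D3(BJ)/def2-SVP in the gas phase; the geometries come from B3LYP-D3(BJ)/def2-SVP for both kinds of energy, the harmonic frequencies from the same level; a free energy here means 298.15 K and an ideal gas at 1 atm for every molecule. In electronic energy the calculation gives 20.2 kcal/mol for the fluoro member and 15.6 kcal/mol for the acetyl member; between the two lies a gap of 4.6 kcal/mol, the acetyl member being the lower. In free energy, the fluoro member has a barrier of 20.7 kcal/mol and the acetyl member one of 16.7 kcal/mol: the two lie 4.0 kcal/mol apart, and the acetyl member has the lower barrier. The barriers move by +0.5 kcal/mol for the fluoro member and by +1.1 kcal/mol for the acetyl member between electronic energy and free energy; taken as the acetyl member's barrier less the fluoro member's, the gap is -4.6 kcal/mol in electronic energy and -4.0 kcal/mol in free energy, a move of 0.6 kcal/mol. Taking the counted pairs of the class together, 132 pairs of 107 reactions, a barrier's move has a median size of 0.5 kcal/mol, a gap's move one of 0.3 kcal/mol, and eight of ten gaps move by no more than 0.6 kcal/mol; counted over the 98 pairs whose gap is called in electronic energy: the same order in free energy in 93, the other order in none, too close to call in 5; this pair is among those counted. With a further pair of the class in view, take the gap in electronic energy as the estimate of the gap in free energy, usually to within 0.6 kcal/mol; against a gap's 0.3 kcal/mol, a barrier's own median move is 0.5 kcal/mol: more, but not twice as much; these numbers are on the change of the kind of energy alone, not on how true the harmonic treatment is. This pair's own move of the gap, 0.6 kcal/mol, lies within the 0.6 kcal/mol that covers eight cases of ten; and the order stands: the lower barrier is the acetyl member's in electronic energy and in free energy.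

How often such an estimate holds was counted on some computed cases of the class; for further cases it may hold less often.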